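`CC1(C)[C@@H](C=O)[C@H:7]2[N:3]=[N:4][C@@H:5]1[CH:9]=[N:1]2`

The reactant is a bicycle with two bridgehead carbons, C5 and C7, each carrying one hydrogen. C5 stands next to a ring carbon with two methyl groups, and C7 stands next to a ring carbon with an aldehyde group and one hydrogen. C9, bonded to C5, carries one hydrogen, and N1, bonded to C7, carries none. The reaction as drawn is `CC1(C)[C@@H](C=O)[C@H:7]2[N:3]=[N:4][C@@H:5]1[CH:9]=[N:1]2>>CC1(C)[C@@H](C=O)[CH:7]=[N:1][CH:9]=[CH:5]1.[N:4]#[N:3]`.

The step drawn here, read from left to right, is a retro-Diels-Alder loss of dinitrogen from the bicyclic adduct of an azine and an alkene.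

Three bridges of two atoms each join C5 to C7 in the reactant: N4 and N3, linked by a double bond; C9 and N1, also linked by a double bond; and the two ring carbons with the methyl groups and the aldehyde group. The product side holds two molecules. One is dinitrogen, `[N:4]#[N:3]`, made of N3 and N4. The other, `CC1(C)[CH:5]=[CH:9][N:1]=[CH:7][C@@H]1C=O`, is a six-membered ring of five carbons and N1. C5-N4 and N3-C7 break. No bond forms between atoms that are unbonded in the reactant. In the ring, C5-C9 rises to a double bond, C7-N1 rises to a double bond, and N1-C9 drops to a single bond. N4-N3, drawn double in the reactant, is a triple bond in the dinitrogen.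

A reaction energy is the difference between the separate, relaxed molecules of the two sides; the geometries come from B3LYP-D3(BJ)/def2-SVP and stay the same at both levels; the comparison is of electronic energies in the gas phase. This step's reaction energy reads -36.5 kcal/mol at B3LYP/def2-SVP and -31.1 kcal/mol at B3LYP-D3(BJ)/def2-SVP; the shift is +5.4 kcal/mol. For this class (538 counted steps), shifts run from +4.8 kcal/mol to +5.9 kcal/mol in eight cases of ten, with a median of +5.4 kcal/mol; this step, one of those counted, lies inside that span. As to a further step of the class, the estimate of the reaction energy at B3LYP-D3(BJ)/def2-SVP is the value at B3LYP/def2-SVP plus 5.4 kcal/mol, give or take 0.6 kcal/mol, as far as that span reaches from the median; that margin is on the change of level alone. On this step -36.5 kcal/mol plus 5.4 kcal/mol gives -31.1 kcal/mol, which is the value computed at B3LYP-D3(BJ)/def2-SVP to the tenth.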